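What has to happen, bond by bond, for `CC(=O)c1ccc([S@:2](=O)[O:9][CH2:4][C:5](Cl)=[CH2:7])cc1>>CC(=O)c1ccc([S:2](=O)([CH2:7][C:5](Cl)=[CH2:4])=[O:9])cc1` to run from left to right?

Two connections have to change: the new bond C7-S2 forms and C4-O9 breaks. The step drawn here, read from left to right, is a [2,3] rearrangement of an allyl sulfinate to an allyl sulfone. Take the left-hand molecule, `[CH2:7]=[C:5](Cl)[CH2:4][O:9][S@@:2](=O)c1ccc(C(C)=O)cc1`, atom by atom. Its sulfur, S2, is a stereocentre as drawn and carries three groups: a doubly bonded oxygen with no label, the singly bonded O9, and a benzene ring. That ring bears an acetyl group para to S2. From O9 the chain runs to C4, a methylene carbon, and on to C5, which bears a chlorine atom. C5 is joined by a double bond to C7, a terminal methylene carbon with two hydrogens.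

In the right-hand molecule, `[CH2:4]=[C:5](Cl)[CH2:7][S:2](=O)(=[O:9])c1ccc(C(C)=O)cc1`, S2 is bonded to C7, O9-S2 rises to a double bond, and S2 bears two doubly bonded oxygens beside C7 and the benzene ring. C7-C5 drops to a single bond, and C7 is now a methylene carbon between S2 and C5. C5-C4 rises to a double bond, and C4 is now the terminal methylene carbon, with O9 gone from it. S2, as drawn, is no stereocentre in this molecule. At the saddle point the reacting atoms S2, O9, C4, C5 and C7 form a ring of five atoms.

Electronic energies in the gas phase, barriers from the reactant at its lowest located minimum; both levels on geometries from B3LYP-D3(BJ)/def2-SVP. This step's barrier is 37.0 kcal/mol at B3LYP-D3(BJ)/def2-SVP and 30.3 kcal/mol at B3LYP-D3(BJ)/def2-TZVP: it moves by -6.7 kcal/mol. The median move among 98 steps of its class computed alike is -7.1 kcal/mol; between -7.8 kcal/mol and -6.1 kcal/mol fall eight of ten moves: this step lies inside that span. The barrier at B3LYP-D3(BJ)/def2-TZVP of a next step computed alike is estimated by its barrier at B3LYP-D3(BJ)/def2-SVP with the class's median added, give or take 1.0 kcal/mol: of the steps counted, eight of ten or more bear that out. Taken as it is, this step's barrier at B3LYP-D3(BJ)/def2-SVP misses the one at B3LYP-D3(BJ)/def2-TZVP by 6.7 kcal/mol; with the median added it reads 29.9 kcal/mol and misses by 0.4 kcal/mol: within the allowance. This step does not belong to the 98 steps counted.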